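How far along its path does the saddle point of this step lie, and where does that place the step among the steps of its class?

The reactant `CC(=O)N1[CH2:8][CH:3]=[C:5](c2ccccc2)[CH2:9]1` carries an acetyl group on its ring nitrogen and a phenyl group on C5. The ring of this molecule has five atoms: the nitrogen, C8, C3, C5 and C9, with C9 bonded back to the nitrogen. C8 and C9 are the two methylene carbons of the ring, and each is bonded directly to the nitrogen that bears the acetyl group. C8 holds H8 and a second hydrogen, and C9 holds H9 and a second hydrogen. C3 and C5 are joined by the double bond of the ring as drawn. The two methylene ends differ in one respect: the neighbour of C9 is C5, which bears the phenyl group, and the neighbour of C8 is C3, which bears a hydrogen. The acetyl group sits on the atom between C8 and C9, and the phenyl group sits on the atom next to C9.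

Written out, the step is `CC(=O)N1[CH2:8][CH:3]=[C:5](c2ccccc2)[CH2:9]1>>CC(=O)n1[cH:8][cH:3][c:5](-c2ccccc2)[cH:9]1.[H][H]`. The step drawn here, read from left to right, is a loss of dihydrogen from a five-membered ring (a 1,4-elimination across the ring).

The products are `CC(=O)n1[cH:8][cH:3][c:5](-c2ccccc2)[cH:9]1`, which has the same five ring atoms, and dihydrogen, `[H][H]`. Three bonds are drawn as forming or breaking: H8-C8 breaks, C9-H9 breaks and H8-H9 forms. The hydrogens H8 and H9 leave C8 and C9, the carbons on either side of the ring nitrogen, as one molecule. With the product ring written in alternating bonds, C8-C3 rises to a double bond, C5-C9 rises to a double bond and C3-C5 drops to a single bond. In `CC(=O)n1[cH:8][cH:3][c:5](-c2ccccc2)[cH:9]1` each of C8, C3 and C9 bears one hydrogen, C5 bears the phenyl group and the ring nitrogen bears the acetyl group.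

At B3LYP-D3(BJ)/def2-SVP in the gas phase: electronic energies, counted from the minimum at the reactant end of the path; a bond's progress is the share made of its change in Wiberg bond order between the path's two ends. 58.1 kcal/mol up to the saddle point, +15.1 kcal/mol from end to end of the path. At the saddle point H8-H9 measures 1.09 Å (bond order 0.41), H8-C8 measures 1.53 Å (bond order 0.46) and C9-H9 measures 1.49 Å (bond order 0.48).

On the mean the three forming and breaking bonds have come 46% of their way at the saddle point; the 189 steps of its class computed alike show a median of 47%, eight of ten between 45% and 55%: this step lies at the lower edge of that span, within a point of its end. Up to a reaction energy of +10.5 kcal/mol, their median, these steps make up the less uphill half, with saddle points at a median of 45%; the other half at 48%: in this class the bonds have come less far at the saddle points of the less uphill steps; this step is of the more uphill half. Beside two other classes computed alike, from the most downhill on, each with its median reaction energy and the median of how far the bonds have come at its saddle points: an intramolecular Diels-Alder reaction, 342 steps: -36.4 kcal/mol, 35%; a 1,3-dipolar cycloaddition of a diazo compound to a nitrile, 61 steps: -9.4 kcal/mol, 33%; this step's class, 189 steps: +10.5 kcal/mol, 47%. Eight of ten or more of the steps of this step's class keep within 8 points of its median; allow for as much on a next step of the class; less far the less uphill that next step is.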